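A: The forecaster could see the structures, the bonds that change, the level and the medium. It could see no number of the calculation: no energy, no length, no charge and no bond order. The step in front of it was `Fc1cc(F)c[c:1]([C:9](=[O:6])[N-:5][Cl:2])c1>>Fc1cc(F)c[c:1]([N:5]=[C:9]=[O:6])c1.[Cl-:2]`.

B: Read the drawing for me, and name the step.

A: The step drawn here, read from left to right, is a Hofmann rearrangement of an N-haloamide anion to an isocyanate and a halide ion.

B: Which atoms are involved?

A: On the left, C9 carries O6, N5 and the ring carbon C1. N5 bears the negative charge and carries Cl2. The ring has six carbons, with two fluorine atoms, both meta to C1. On the right, N5 is bonded to C1 and doubly bonded to C9, C9 is doubly bonded to O6, and Cl2 stands alone as chloride. C1-N5 forms, while C1-C9 and N5-Cl2 break, and C9-N5 rises to a double bond.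

B: What did the forecaster make of the migrating ring?

A: The forecaster thought the pi system of the ring would help by bridging the carbon and the nitrogen. It reasoned that the two fluorines would withdraw electron density from the ring. It concluded that the ring should be a somewhat poorer migrating group than plain phenyl.

B: And the medium?

A: The forecaster argued that the polar continuum would stabilize the departing chloride and the delocalized charge. The barrier should be a little higher than for an unsubstituted ring. The forecaster concluded with a figure for that barrier.

B: What about the geometry of the saddle point?

A: The forecaster pictured C9 becoming the central carbon of a cumulated isocyanate. It expected C1-C9 to be substantially broken but not completely. It expected the chloride to be well on its way out at that point.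

B: And the new bond?

A: The forecaster expected C1-N5 to be still long at the saddle point. It reasoned that aryl migration and chloride loss would both be well advanced.

B: Where would that leave the transition state?

A: The forecaster concluded that it would lie centrally between reactant and product, balanced overall.

B: Now to the calculation. How high is the barrier?

A: The level is ωB97M-V/def2-TZVP//B3LYP-D3(BJ)/ma-def2-SVP (with p functions on hydrogen) in a conductor-like polarizable continuum model of water and the energies are given in free energy (harmonic, 1 atm), unless something else is named; a barrier is counted from the reactant at its lowest located minimum; the geometries were optimised in that medium too. On the geometries optimised at B3LYP-D3(BJ)/ma-def2-SVP (with p functions on hydrogen), the saddle point's and those of the minima on both sides, the barrier in free energy (harmonic, 1 atm) above the reactant at its lowest located minimum in a conductor-like polarizable continuum model of water comes to 15.2 kcal/mol at B3LYP-D3(BJ)/ma-def2-SVP (with p functions on hydrogen), 23.2 kcal/mol at M06-2X/def2-TZVP, 20.1 kcal/mol at PBE0-D3(BJ)/def2-TZVP, 21.1 kcal/mol at ωB97X-D/def2-TZVP and 22.7 kcal/mol at ωB97M-V/def2-TZVP. The blind forecast of 22.0 kcal/mol for the barrier in free energy (harmonic, 1 atm) above the reactant at its lowest located minimum at ωB97M-V/def2-TZVP//B3LYP-D3(BJ)/ma-def2-SVP (with p functions on hydrogen) in a conductor-like polarizable continuum model of water came out 0.7 kcal/mol too low, which counts as a hit.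

B: And the balance of the whole step?

A: The step carries a reaction energy in free energy (harmonic, 1 atm) between the separate, relaxed molecules of the two sides at ωB97M-V/def2-TZVP//B3LYP-D3(BJ)/ma-def2-SVP (with p functions on hydrogen) in a conductor-like polarizable continuum model of water that comes to -41.4 kcal/mol.

B: Take the breaking bond at the ring next. What do the optimised structures have?

A: They have C1-C9 at 1.53 Å at the reactant end of the path and C1-C9 at 1.62 Å at the transition state. The forecast of 1.95 Å for C1-C9 came out 0.33 Å too long.

B: Now the bond to chlorine.

A: Along the path we meet N5-Cl2 at 1.79 Å at the reactant end of the path and N5-Cl2 at 2.42 Å at the transition state. The forecast of 2.35 Å for N5-Cl2 came out 0.07 Å too short, which counts as a hit.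

B: How long is the new bond?

A: The saddle point has C1-N5 at 1.93 Å, and the path ends with C1-N5 at 1.39 Å at the product end of the path.

B: What happens to the electrons on the two atoms that part?

A: Charges are IAO charges and bond orders are Wiberg bond orders in the IAO basis, at B3LYP-D3(BJ)/ma-def2-SVP (with p functions on hydrogen). The leaving atom appears as Cl2 with a charge of -0.10 e at the reactant end of the path and then as Cl2 with a charge of -0.71 e at the transition state. The nitrogen appears as N5 with a charge of -0.53 e at the reactant end of the path and then as N5 with a charge of -0.33 e at the transition state.

B: What are the bond orders at the saddle point?

A: The three drawn changes stand at a bond order of 0.35 for C1-N5, a bond order of 0.65 for C1-C9 and a bond order of 0.32 for N5-Cl2. Around C9 we find a bond order of 1.65 for C9-N5 and a bond order of 1.59 for O6-C9.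

B: How far has each bond come?

A: N5-Cl2 stands at 66% of its change in bond order, while C1-N5 stands at 32% of its change in bond order. C1-C9 stands at 32% of its change in bond order. The path has a single stage, and along the path N5-Cl2 changes before C1-C9. On average the three forming and breaking bonds stand at 43% of their change in bond order at the transition state.

B: What kind of saddle point is it, then?

A: The blind forecast that the transition state would be central holds: this is a central transition state.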